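`CO[C:9]([O:5][CH2:7][C:2](OC(C)C)=[CH2:8])=[S:4]`

A methoxy group sits on C9 and an isopropoxy group on C2, and neither of these two carbons bears a hydrogen. The reaction as drawn is `CO[C:9]([O:5][CH2:7][C:2](OC(C)C)=[CH2:8])=[S:4]>>CO[C:9](=[O:5])[S:4][CH2:8][C:2](OC(C)C)=[CH2:7]`.

As drawn, from left to right, this step is a [3,3] rearrangement of an O-allylic thiono compound to the S-allylic thiolo compound, drawn as one step.

What is the reactant? C9 carries a double bond to S4 and a single bond to O5. S4 has no other partner. O5 is bonded to C7, a methylene carbon, and C7 is bonded to C2. C2 carries a double bond to C8, a methylene end with two hydrogens.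

What is the product? It holds the same atoms in a new arrangement: C9 is bonded to O5, which has no other partner, and to S4, and S4 is bonded to the methylene carbon C8. C7 is now the methylene end.

Which bonds are new and which are gone? S4-C8 forms and O5-C7 breaks. C9-O5 rises to a double bond, and S4-C9 drops to a single bond. C7-C2 rises to a double bond, and C2-C8 drops to a single bond.

The two levels differ in how the energy is computed, not in the structures: the geometries are those of B3LYP-D3(BJ)/def2-SVP; each reaction energy is taken between the reactant and the product, each at its lowest located minimum; electronic energies in the gas phase are used throughout.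

At B3LYP-D3(BJ)/def2-SVP this step's reaction energy is -14.8 kcal/mol; at B3LYP-D3(BJ)/def2-TZVP it is -17.6 kcal/mol: the reaction energy shifts by -2.8 kcal/mol.

For this class (367 counted steps), the same change of level shifts the reaction energy by -2.3 kcal/mol in the median, by -2.7 kcal/mol to -1.8 kcal/mol in eight of ten; among those counted, this step lies under that span.

As to a further step of the class, the reaction energy at B3LYP-D3(BJ)/def2-TZVP is estimated as the one at B3LYP-D3(BJ)/def2-SVP less 2.3 kcal/mol, allowing 0.5 kcal/mol, as far as that span reaches from the median; the margin is on the shift between the two levels alone, not on how accurate either level is.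

For this step the rule yields -14.8 kcal/mol less 2.3 kcal/mol, that is -17.1 kcal/mol; the value computed at B3LYP-D3(BJ)/def2-TZVP is -17.6 kcal/mol; the two values lie 0.5 kcal/mol apart, inside the margin; without the median shift the two values lie 2.8 kcal/mol apart; since the margin is the span's longer side, a step beyond the end nearer the median can still lie inside it.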